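`C[N+:5](C)([CH2:3][CH3:9])[CH-:4]C1CC1`

Here are the bonds to make and break, H9-C4, H9-C9 and C3-N5, in the step as drawn: `C[N+:5](C)([CH2:3][CH3:9])[CH-:4]C1CC1>>[CH2:9]=[CH2:3].C[N:5](C)[CH2:4]C1CC1`. As drawn, from left to right, this step is an alpha',beta elimination of a free ammonium ylide over five centres, the ylide carbon taking the beta hydrogen, giving an alkene and a tertiary amine. Which of the three is new on the product side? H9-C4 forms, while H9-C9 and C3-N5 break. What do you start from? One molecule, `[CH3:9][CH2:3][N+:5](C)(C)[CH-:4]C1CC1`, an ammonium ylide with a formal positive charge on N5 and a formal negative charge on C4. N5 bears two methyl groups, an ethyl group through C3, and C4. C9 is the methyl end of that ethyl group, and it carries H9. C4 bears one hydrogen and a cyclopropyl ring. And what do you end with? Two molecules. One is ethene, `[CH2:9]=[CH2:3]`, made of C3 and C9, where C9-C3 rises to a double bond. The other is the amine `C[N:5](C)[CH2:4]C1CC1`: N5, now neutral, bears the two methyl groups and C4, and C4 is a methylene carbon between N5 and the cyclopropyl ring. Reaction energies are differences between the separate, relaxed molecules of the two sides; the comparison is of electronic energies in the gas phase; the two levels differ in how the energy is computed, not in the structures: the geometries are those of B3LYP-D3(BJ)/def2-SVP. For this step the calculation gives a reaction energy of -37.1 kcal/mol at B3LYP-D3(BJ)/def2-SVP and of -38.4 kcal/mol at B3LYP-D3(BJ)/def2-TZVP; the shift is -1.3 kcal/mol. In this class, with 35 steps counted, the shift has a median of -2.2 kcal/mol, eight of ten from -3.3 kcal/mol to -1.0 kcal/mol; this step, one of those counted, lies inside that span. Given a further step of the class, the estimate of the reaction energy at B3LYP-D3(BJ)/def2-TZVP is the value at B3LYP-D3(BJ)/def2-SVP less 2.2 kcal/mol; 1.2 kcal/mol is the margin (how far that span reaches from its median); that margin is on the change of level alone; the margin, 1.2 kcal/mol, is more than half of the median's 2.2 kcal/mol: the rule tells which way the reaction energy shifts rather than by how much. For this step the rule yields -37.1 kcal/mol less 2.2 kcal/mol, that is -39.3 kcal/mol; the calculation at B3LYP-D3(BJ)/def2-TZVP has -38.4 kcal/mol, 0.9 kcal/mol away, inside the margin; without the median shift the two values lie 1.3 kcal/mol apart.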